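The bonds to be made in `[CH:2]#[N+:5][S-:3].c1coc([C:1]2=[CH:9]CCC2)n1>>c1coc([C@:1]23CCC[C@H:9]2[CH:2]=[N:5][S:3]3)n1` are C2-C9 and S3-C1, and none is to be broken outright. The step drawn here, read from left to right, is a 1,3-dipolar cycloaddition of a nitrile sulfide to an alkene. The nitrile sulfide is a chain of three atoms: C2 carries one hydrogen and a triple bond to N5, N5 bears the formal positive charge, and S3, singly bonded to N5, bears the formal negative charge. The alkene is a cyclopentene whose double bond joins C1 and C9. C9 carries one hydrogen, C1 carries an oxazole ring, attached through the carbon between the oxygen and the nitrogen of that ring, and the other three carbons of the cyclopentene are methylene groups. C2 bonds to C9, and S3 bonds to C1. C9-C1 drops to a single bond, and C2-N5 drops from a triple to a double bond. The product carries no formal charges. A new ring of five atoms closes through C1, C9, C2, N5 and S3, and it shares C9-C1 with the carbocycle. C1 and C9 are both drawn as stereocentres in the product. All barriers rest on electronic energies from B3LYP-D3(BJ)/def2-SVP; the structures are the gas-phase ones throughout, and a solvent model is laid on them in single-point calculations; each barrier stands above the separated molecules. From the gas phase to a conductor-like polarizable continuum model of acetonitrile this step's barrier goes from 2.3 kcal/mol to 4.0 kcal/mol: the change of medium shifts the barrier by +1.7 kcal/mol. Taking the 570 counted steps of the class together, the shifts centre on a median of +2.6 kcal/mol, with eight of ten inside +1.7 kcal/mol to +4.4 kcal/mol; this step is one of the counted; it lies at the lower edge of that span. Where a further step of this class comes in, to get the barrier in the conductor-like model of acetonitrile, add 2.6 kcal/mol to the one in the gas phase, the margin being 1.8 kcal/mol, the farthest that the span runs from its median; the margin speaks of the shift alone and leaves open whether the continuum model is right; with 1.8 kcal/mol of margin on 2.6 kcal/mol, eight cases of ten share the sign of the shift, while its size runs from +1.7 kcal/mol to +4.4 kcal/mol. With this step's own numbers the rule reads 2.3 kcal/mol plus 2.6 kcal/mol, or 4.9 kcal/mol; in the conductor-like model of acetonitrile the calculation finds 4.0 kcal/mol, and that leaves 0.9 kcal/mol, inside the margin; with nothing added the gap would be 1.7 kcal/mol.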